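The forecaster saw the structures and the bonds that change, and it saw no number of the calculation. Neither the barrier nor any length at the transition state lay before it. The reaction as drawn is `c1(ccc(-n2s[c:8](cc2=O)[Cl:4])cc1)C(F)(F)F.c1[n-:3]ccc1>>c1ccc[n:3]1-[c:8]1cc(n(-c2ccc(cc2)C(F)(F)F)s1)=O.[Cl-:4]`. The substrate `c1cc(ccc1-n1s[c:8](cc1=O)[Cl:4])C(F)(F)F` has a five-membered ring of one sulfur, one nitrogen and three carbons. The ring nitrogen carries a phenyl ring with a trifluoromethyl group, and the ring also holds a carbonyl group. C8 bears Cl4 and is bonded to the ring sulfur. The pyrrolide `c1ccc[n-:3]1` carries its formal negative charge on N3. C8-N3 forms and C8-Cl4 breaks, and chloride is the second product.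

The change drawn is an attack by an anionic nucleophile on an aromatic carbon that bears a halogen.

The forecaster reasoned that C8 should be a good acceptor, being beta to the ring carbonyl. It thought that attack would push negative charge onto the carbon next to the carbonyl and then onto the carbonyl oxygen. The forecaster judged that the sulfur should help to stabilise this charge. The forecaster judged the pyrrolide a delocalised and fairly weak nucleophile, so its attack should meet a barrier. The forecaster argued that the charge would have to localise at N3, and that C8 would have to pyramidalise. It reasoned that the ion-dipole binding of the partners in the gas phase would be partly given up as well. The forecaster concluded that these costs should set the barrier, and that chloride should be a good leaving group. The forecaster expected at most a shallow adduct. A compact saddle point was expected, with C8-N3 having come a good distance toward a finished bond. C8-Cl4 should be stretched only moderately, because the carbon could hold the incoming charge in the ring.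

Behind geometries and energies stands the neural network potential OrbMol v2. Barriers start from the two partners' complex, as gas-phase electronic energy. The step as drawn has a reaction energy of -37.0 kcal/mol, from start to end of the path, with the products still together as one complex. Attack of N3 on C8 meets an 11.1 kcal/mol barrier. The blind forecast of 10.0 kcal/mol for the barrier turned out 1.1 kcal/mol too low. One arrangement and conformer of the partners was followed, and a lower one may exist.

GFN2-xTB provided the Wiberg bond orders and the charges. In the product, the new bond appears as C8-N3 at 1.38 Å at the product end of the path. The saddle point carries a bond order of 0.29 for C8-N3 in the transition structure and C8-N3 at 2.13 Å at the saddle. The forecast of 1.85 Å for C8-N3 ended up 0.28 Å too short. In the reactant, the bond to chlorine appears as C8-Cl4 at 1.71 Å at the start of the path. The optimised saddle point shows a bond order of 0.97 for C8-Cl4 at the transition state and C8-Cl4 at 1.74 Å at the saddle. The forecast of 2.05 Å for C8-Cl4 ended up 0.31 Å too long. The potential was built to copy ωB97M-V with def2-TZVPD. The energy of the saddle point was lowered by three tenths of a kcal/mol, a correction fitted to DFT on related steps.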